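`O=[C:4]=[CH:1]F.C1CC1[CH:9]=[O:5]`

Which bonds have to change here? C1-C9 forms and C4-O5 forms. C1-C4 drops to a single bond, and C9-O5 drops to a single bond. Nothing comes apart completely in this step.

Now look at the partners, `O=[C:4]=[CH:1]F` and `[O:5]=[CH:9]C1CC1`. C1 carries the fluorine. C4 sits between C1 and its own oxygen. C9 is the aldehyde carbon, it carries the cyclopropyl ring, and O5 is its oxygen. Follow those atoms into `O=[C:4]1[O:5][C@H:9](C2CC2)[C@H:1]1F` and what do you see? A four-membered ring of C1, C4, O5 and C9, with the fluorine still on C1, the cyclopropyl ring still on C9, and the other oxygen still on C4.

So what is open? How high is the saddle point between these two sides? How much energy separates the two sides? And how far does each answer differ from one level to another?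

The saddle point and the minima on both sides were optimised at B3LYP-D3(BJ)/def2-SVP, and every other level you meet today is a single point on those geometries. Energies are given in electronic energy at B3LYP-D3(BJ)/def2-SVP in the gas phase, unless something else is named, and a barrier is counted from the separated molecules. The calculation gives a 16.9 kcal/mol barrier in electronic energy above the separated molecules at B3LYP-D3(BJ)/def2-SVP in the gas phase. For the whole step, it has a reaction energy of -41.4 kcal/mol in electronic energy between the separate, relaxed molecules of the two sides at B3LYP-D3(BJ)/def2-SVP in the gas phase.

Now take the other levels one at a time. What does B3LYP/def2-SVP give, with its basis set shared with the level of the geometries? You get a 21.2 kcal/mol barrier in electronic energy above the separated molecules at B3LYP/def2-SVP//B3LYP-D3(BJ)/def2-SVP in the gas phase. The step itself comes out as a reaction energy of -37.2 kcal/mol in electronic energy between the separate, relaxed molecules of the two sides at B3LYP/def2-SVP//B3LYP-D3(BJ)/def2-SVP in the gas phase. In electronic energy in the gas phase, the change from B3LYP-D3(BJ)/def2-SVP to B3LYP/def2-SVP//B3LYP-D3(BJ)/def2-SVP raises the barrier, counted from the separated molecules, by 4.3 kcal/mol.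

Stay with that basis set and change the name of the functional: what about PBE0-D3(BJ)/def2-SVP? Here you read a 14.3 kcal/mol barrier in electronic energy above the separated molecules at PBE0-D3(BJ)/def2-SVP//B3LYP-D3(BJ)/def2-SVP in the gas phase. For the step, there is a reaction energy of -49.7 kcal/mol in electronic energy between the separate, relaxed molecules of the two sides at PBE0-D3(BJ)/def2-SVP//B3LYP-D3(BJ)/def2-SVP in the gas phase. In electronic energy in the gas phase, the change from B3LYP-D3(BJ)/def2-SVP to PBE0-D3(BJ)/def2-SVP//B3LYP-D3(BJ)/def2-SVP lowers the barrier, counted from the separated molecules, by 2.6 kcal/mol.

One level remains: what does ωB97X-D/6-311+G(d,p), with a different functional and a different basis set, give for this same saddle point? On those same geometries, you get a 23.2 kcal/mol barrier in electronic energy above the separated molecules at ωB97X-D/6-311+G(d,p)//B3LYP-D3(BJ)/def2-SVP in the gas phase. For the step, you have a reaction energy of -42.0 kcal/mol in electronic energy between the separate, relaxed molecules of the two sides at ωB97X-D/6-311+G(d,p)//B3LYP-D3(BJ)/def2-SVP in the gas phase. In electronic energy in the gas phase, the change from B3LYP-D3(BJ)/def2-SVP to ωB97X-D/6-311+G(d,p)//B3LYP-D3(BJ)/def2-SVP raises the barrier, counted from the separated molecules, by 6.3 kcal/mol.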